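`FC(F)[C:8]#[N+:2][S-:3].c1csc([CH:5]=[O:9])c1`

The bonds to be made are C8-C5 and S3-O9, and we read them off the reaction as drawn: `FC(F)[C:8]#[N+:2][S-:3].c1csc([CH:5]=[O:9])c1>>FC(F)[C:8]1=[N:2][S:3][O:9][C@H:5]1c1cccs1`. Nothing on the left has to come apart entirely. C5-O9 drops to a single bond, and C8-N2 goes from the triple bond drawn on the left to the double bond drawn on the right.

Let us take the partners one at a time. In `FC(F)[C:8]#[N+:2][S-:3]` the chain runs from the difluoromethyl group through C8 to N2 and on to S3, with the formal positive charge on N2 and the formal negative charge on S3. In `[O:9]=[CH:5]c1cccs1` the carbonyl group is C5 and O9, and C5 carries a hydrogen and the sulfur-bearing ring. In the product, `FC(F)[C:8]1=[N:2][S:3][O:9][C@H:5]1c1cccs1`, C8 is bonded to N2 and C5, S3 is bonded to N2 and O9, and C5 keeps its hydrogen and its ring. The new ring in the product has five atoms. C5 is drawn there as a stereocentre.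

The step drawn here, read from left to right, is a 1,3-dipolar cycloaddition of a nitrile sulfide to a carbonyl group. This way round is computed here as a rival to the other one; whether partners of these two kinds take it in an experiment is not said here.

With the structures up, we can walk the path from the reactant end to the product end. Two conventions go on the board next. Unless something else is named, an energy here is an electronic energy at B3LYP-D3(BJ)/def2-SVP in the gas phase, and a barrier is counted from the complex of the two partners. Bond orders are Wiberg bond orders in the IAO basis. The path has a single stage.

We keep our eyes on two pairs of atoms, C8 with C5 and S3 with O9. What do these two distances and their bond orders show at the opening point of the stretch? 3% into the stretch of the path in which the bonds change, the electronic energy at B3LYP-D3(BJ)/def2-SVP in the gas phase stands at 8.2 kcal/mol above the complex of the two partners; C8-C5 is 2.55 Å long (bond order 0.06), S3-O9 is 2.83 Å long (0.04).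

C5 and O9 come from the carbonyl group, C8 and S3 from the other partner. Where does the transition state lie? The transition state comes at 52% of the stretch of the path in which the bonds change. What do C8-C5 and S3-O9 look like at the point we mark next to it? 51% into the stretch of the path in which the bonds change, the electronic energy at B3LYP-D3(BJ)/def2-SVP in the gas phase stands at 20.5 kcal/mol above the complex of the two partners; C8-C5 is 1.96 Å long (bond order 0.44), S3-O9 is 2.42 Å long (0.28).

The point at 51% of that stretch is not the path's end: its energy stands 26.8 kcal/mol above the minimum at the product end of the path. The calculation gives a reaction energy of -6.3 kcal/mol in electronic energy between the minima at the two ends of the path at B3LYP-D3(BJ)/def2-SVP in the gas phase.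

How high is the barrier on this path? The climb comes out as a barrier in electronic energy above the complex of the two partners at B3LYP-D3(BJ)/def2-SVP in the gas phase that comes to 20.5 kcal/mol, and beside it stands a barrier in electronic energy above the complex of the two partners at ωB97M-V/def2-TZVP//B3LYP-D3(BJ)/def2-SVP in the gas phase that comes to 21.4 kcal/mol.

How far have the two forming bonds come in bond order at the transition state? The two forming bonds have made 41% of their change in bond order at the transition state, on average: by that measure (under 40% early, over 60% late) it is central; where it lies on the way, in per cent of the stretch, is another measure. This step's reaction energy is better taken from ωB97M-V/def2-TZVP, which on the same geometries gives -21.5 kcal/mol.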